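A: The forecaster thought at once of a six-membered ring of reacting atoms. The reactant is `[H]/[N:4]=[C:3](\C)[CH2:5][CH:9](NN)[CH3:6]`, and the products are `C[C:3]([NH2:4])=[CH2:5]` and `NN[CH:9]=[CH2:6]`.

B: Let me read the drawn structures before we go on. N4 is doubly bonded to C3, and C3 bears a methyl group and C5. C5 is bonded to C9, and C9 bears the hydrazinyl group and C6. H6 sits on C6 in the reactant and on N4 in the product.

A: Yes. N4-H6 forms. H6-C6 breaks, and C5-C9 breaks. C9-C6 rises to a double bond, C3-C5 rises to a double bond, and C3-N4 drops to a single bond. Six atoms make up the ring: N4, C3, C5, C9, C6 and H6.

B: What did the forecaster make of the height of the saddle?

A: The forecaster reasoned that an imine nitrogen as the taker of the hydrogen should give a lower barrier than an all-carbon analogue would have. It thought that the new bond from nitrogen to hydrogen would be strong. The forecaster argued that the hydrazinyl group on C9 should help as well, since its lone pair could conjugate with the developing double bond and could steady positive character at C9. The methyl group on C3 was expected to count for little.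

B: And the hydrogen itself?

A: The forecaster pictured it roughly between its two partners. It expected the hydrogen to sit somewhat closer to nitrogen than to carbon, because a bond from nitrogen to hydrogen should be the shorter one at equilibrium. The forecaster judged the hydrogen transfer to be balanced, so it guessed a central transition state.

B: Then to the geometry of the saddle point. What are the three distances?

A: The calculation gives 1.42 Å for N4-H6 and 1.28 Å for H6-C6 and 2.48 Å for C5-C9 at the transition state. The hydrogen sits closer to carbon, so the forecaster's guess that it would sit closer to nitrogen does not hold.

B: I would like bond orders beside the lengths. What kind are they?

A: On the definitions: the bond orders are of Wiberg's kind, in the IAO basis and the charges are IAO charges, at B3LYP-D3(BJ)/def2-SVP on the data set's geometries. For the two breaking bonds, the bond order of H6-C6 at the transition state, 0.55, is larger than that of C5-C9, 0.28. The new bond to nitrogen shows a bond order of 0.36 for N4-H6 at the transition state.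

B: How far has each bond changed?

A: On the shares of change: N4-H6 has made 39% of its change in bond order, and H6-C6 has made 42% of its change in bond order. For the carbon-carbon bond, C5-C9 has made 71% of its change in bond order. On that bond against the new one: C5-C9 is further along than N4-H6 at the transition state. The mean is this: on average the three forming and breaking bonds stand at 51% of their change in bond order at the transition state.

B: And the three bonds that only shift in order?

A: The calculation gives a bond order of 1.30 for C9-C6, a bond order of 1.48 for C3-C5 and a bond order of 1.42 for C3-N4.

B: The forecaster spoke of charge at C9. What do the charges look like?

A: The calculation finds C9 with a charge of 0.05 e and C5 with a charge of -0.42 e. Around the hydrogen it finds H6 with a charge of 0.20 e, C6 with a charge of -0.44 e and N4 with a charge of -0.50 e.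

B: Now the energies. What is the convention?

A: For all that comes next, energies are given in electronic energy at B3LYP-D3/TZVP in the gas phase, unless something else is named, and a barrier is counted from the reactant as the data set optimised it on its own. The RGD1 data set reports no path followed from this saddle point at a DFT level; it assigned the saddle point to this reaction with a trained classifier; the energies, at B3LYP-D3/TZVP, are the set's own, and the bond orders and charges are ours, at B3LYP-D3(BJ)/def2-SVP on the set's geometries.

B: How high is the saddle?

A: The calculation gives a barrier in electronic energy at B3LYP-D3/TZVP in the gas phase (above the reactant as the data set optimised it on its own) that comes to 49.8 kcal/mol.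

B: And the two sides against each other?

A: The calculation gives a 22.8 kcal/mol reaction energy in electronic energy at B3LYP-D3/TZVP in the gas phase (between the molecules of the two sides, each as the data set optimised it on its own). For the way back it gives a 27.0 kcal/mol reverse barrier in electronic energy at B3LYP-D3/TZVP in the gas phase (above the separate products, each as the data set optimised it on its own).

B: Then the verdicts, item by item. The barrier?

A: On the barrier: the blind forecast of 46.0 kcal/mol for the barrier in electronic energy at B3LYP-D3/TZVP in the gas phase (above the reactant as the data set optimised it on its own) lies 3.8 kcal/mol under the calculated value.

B: The bond to nitrogen?

A: On N4-H6: the blind forecast of 1.32 Å for N4-H6 at the transition state is 0.10 Å shorter than the calculated value and counts as a hit.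

B: The bond to carbon?

A: On H6-C6: the forecast of 1.38 Å for H6-C6 is 0.10 Å longer than the calculated value and counts as a hit.

B: And the place of the saddle point?

A: On its character: the blind forecast that the transition state would be central holds: the saddle point is central.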